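Which carbon of `CC[C:2]#[C:3]Cl` ends up bonded to the carbonyl carbon of `O=[C:4]=[C:6](Cl)Cl`, and which one takes the other new bond?

Two bonds have to be made, from C4 and from C6 to the two alkyne carbons, C2 and C3, and no atom leaves either molecule. The drawn structures also ask for a change in two bonds that are already there: C6-C4 drops to a single bond, and C3-C2 is drawn triple on the left and double on the right.

Now look at what sits on each atom. C4 is the carbonyl carbon, double-bonded to oxygen and to C6, and C6 carries two chlorines. C2 carries the ethyl group and C3 carries one chlorine. The paths take their names from those two alkyne carbons: C3 is the heavier-group carbon and C2 is the lighter-group carbon.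

The alkyne ends can meet C4 and C6 in two ways, so there is a fork. On the heavier-group carbon to carbonyl carbon path, drawn as `O=[C:4]=[C:6](Cl)Cl.CC[C:2]#[C:3]Cl>>CC[C:2]1=[C:3](Cl)[C:4](=O)[C:6]1(Cl)Cl`, C4-C3 forms and C6-C2 forms, and the product is `CCC1=C(Cl)C(=O)C1(Cl)Cl`. On the lighter-group carbon to carbonyl carbon path, drawn as `O=[C:4]=[C:6](Cl)Cl.CC[C:2]#[C:3]Cl>>CC[C:2]1=[C:3](Cl)[C:6](Cl)(Cl)[C:4]1=O`, C4-C2 forms and C6-C3 forms, and the product is `CCC1=C(Cl)C(Cl)(Cl)C1=O`. Both products are drawn with a four-membered ring that holds a carbonyl group. In the one, the carbonyl carbon is bonded to the ring carbon with the chlorine; in the other, to the ring carbon with the ethyl group.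

Three things stay open. Do the two new bonds come along in step on each path, or does one of them run ahead at the saddle point? How high is each barrier? And does either path stand apart from the other?

To follow the new bonds up to the saddle point we need a measure of bond change, and here the bond orders are of Wiberg's kind, in the IAO basis, at B3LYP-D3(BJ)/def2-SVP. The fork that joins C4 to C3 has 2.85 Å for C6-C2 and 1.86 Å for C4-C3 at the transition state of the heavier-group carbon to carbonyl carbon path. C4-C3 has made 42% of its change in bond order, while C6-C2 has made 8% of its change in bond order.

Now take the other branch, with C4 going to C2. Its optimised structure has 2.91 Å for C6-C3 and 1.78 Å for C4-C2 at the transition state of the lighter-group carbon to carbonyl carbon path. C4-C2 has made 50% of its change in bond order, while C6-C3 has made 9% of its change in bond order.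

With both saddle points in hand, the next question is the height of each one. The level is ωB97M-V/def2-TZVP//B3LYP-D3(BJ)/def2-SVP in the gas phase, the energies are given in electronic energy and a barrier is counted from the separated molecules, unless something else is named. Placed next to each other, the barrier in electronic energy above the separated molecules at ωB97M-V/def2-TZVP//B3LYP-D3(BJ)/def2-SVP in the gas phase on the lighter-group carbon to carbonyl carbon path, 15.6 kcal/mol, and that on the heavier-group carbon to carbonyl carbon path, 14.9 kcal/mol, are about the same. How wide is the gap between them? The barrier in electronic energy above the separated molecules at ωB97M-V/def2-TZVP//B3LYP-D3(BJ)/def2-SVP in the gas phase of the heavier-group carbon to carbonyl carbon path and that of the lighter-group carbon to carbonyl carbon path lie 0.7 kcal/mol apart, which counts as about the same. For your question, then, the heavier-group carbon to carbonyl carbon path and the lighter-group carbon to carbonyl carbon path lie too close to name a winner.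

What sets the two saddle points apart? Go back to the bonds and ask which new bond has come further on each branch. Taking the bonds to C4 and C6 in turn, at the transition state of the heavier-group carbon to carbonyl carbon path, C6-C2 is less advanced than C4-C3. Next, at the transition state of the lighter-group carbon to carbonyl carbon path, C4-C2 is further along than C6-C3.

Where does each saddle point stand along its own path? The transition state is early in both paths.

And the products at the end of each path? The reaction energy in electronic energy between the separate, relaxed molecules of the two sides at ωB97M-V/def2-TZVP//B3LYP-D3(BJ)/def2-SVP in the gas phase on the lighter-group carbon to carbonyl carbon path, -63.1 kcal/mol, and that on the heavier-group carbon to carbonyl carbon path, -63.3 kcal/mol, are about the same.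

The pair of barriers can also be read at the geometry's own level, where the barrier in electronic energy above the separated molecules at B3LYP-D3(BJ)/def2-SVP in the gas phase on the lighter-group carbon to carbonyl carbon path, 8.7 kcal/mol, and that on the heavier-group carbon to carbonyl carbon path, 9.4 kcal/mol, are about the same.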